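A: Look at what sits on the reacting atoms in `COc1ccc(/[CH:5]=[CH:7]/[CH2:4][O:1][CH:3]=[CH2:2])cc1>>COc1ccc([C@H:5]([CH2:2][CH:3]=[O:1])[CH:7]=[CH2:4])cc1`. C5 carries a para-methoxyphenyl ring and is double-bonded to C7. C4 is a methylene joined to C7 and to O1, and O1 bears the vinyl unit of C3 and C2.

B: And on the right?

A: C5 holds the ring, the vinyl group of C7 and C4, and the methylene C2. That methylene sits on the aldehyde carbon C3.

B: Which bonds change?

A: C2-C5 forms and O1-C4 breaks. C3-O1 rises to a double bond and C4-C7 gains double-bond character. C2-C3 drops to a single bond, and C7-C5 drops to a single bond. The reacting atoms form a ring of six atoms at the transition state, in a chair.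

A: The step drawn here, read from left to right, is a Claisen-type [3,3]-sigmatropic rearrangement of an allyl vinyl or allyl aryl ether, sulfide or amine.

B: What would one expect from the structures alone?

A: The forecaster reasoned that the carbonyl is the strong new bond, so the step should be clearly exothermic. The forecaster thought that losing the conjugation of C5-C7 with the ring would trim that, and it reasoned that the less substituted terminal alkene would trim it further.

B: And the barrier?

A: The forecaster reasoned from the unsubstituted allyl vinyl ether. The electron-rich ring on C5 should help, since it would stabilise partial positive character at that end of the allyl unit. The forecaster expected a cost too, since the conjugation of the ring should be partly broken as C5 pyramidalises. Those effects should balance at a barrier slightly under the parent's.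

B: How high is it in the calculation?

A: Energies are given in electronic energy at ωB97M-V/def2-TZVP//B3LYP-D3(BJ)/def2-SVP in the gas phase and a barrier is counted from the reactant at its lowest located minimum, unless something else is named. The calculation gives a barrier of 33.2 kcal/mol in electronic energy above the reactant at its lowest located minimum at ωB97M-V/def2-TZVP//B3LYP-D3(BJ)/def2-SVP in the gas phase. The blind forecast of 27.0 kcal/mol for the barrier in electronic energy above the reactant at its lowest located minimum at ωB97M-V/def2-TZVP//B3LYP-D3(BJ)/def2-SVP in the gas phase was 6.2 kcal/mol too low.

B: What do other levels give on the same structures?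

A: Keeping the structures of the saddle point and of the minima on both sides as B3LYP-D3(BJ)/def2-SVP gave them, the barrier in electronic energy above the reactant at its lowest located minimum in the gas phase is 27.8 kcal/mol at B3LYP-D3(BJ)/def2-SVP, 25.4 kcal/mol at B3LYP-D3(BJ)/def2-TZVP, 34.8 kcal/mol at M06-2X/6-31G(d), 29.2 kcal/mol at PBE0-D3(BJ)/def2-TZVP and 33.2 kcal/mol at ωB97M-V/def2-TZVP.

B: And each shift against the level of the geometries?

A: Set against B3LYP-D3(BJ)/def2-SVP, B3LYP-D3(BJ)/def2-TZVP//B3LYP-D3(BJ)/def2-SVP lowers the barrier, counted from the reactant at its lowest located minimum, by 2.4 kcal/mol; both barriers are in electronic energy in the gas phase. Set against B3LYP-D3(BJ)/def2-SVP, M06-2X/6-31G(d)//B3LYP-D3(BJ)/def2-SVP raises the barrier, counted from the reactant at its lowest located minimum, by 7.0 kcal/mol; both barriers are in electronic energy in the gas phase. Set against B3LYP-D3(BJ)/def2-SVP, PBE0-D3(BJ)/def2-TZVP//B3LYP-D3(BJ)/def2-SVP raises the barrier, counted from the reactant at its lowest located minimum, by 1.4 kcal/mol; both barriers are in electronic energy in the gas phase.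

B: Where does the step lead?

A: The calculation finds a reaction energy that comes to -13.1 kcal/mol in electronic energy between the reactant and the product, each at its lowest located minimum at ωB97M-V/def2-TZVP//B3LYP-D3(BJ)/def2-SVP in the gas phase. The blind forecast of -14.0 kcal/mol for the reaction energy in electronic energy between the reactant and the product, each at its lowest located minimum at ωB97M-V/def2-TZVP//B3LYP-D3(BJ)/def2-SVP in the gas phase was 0.9 kcal/mol too low, which counts as a hit. The path has a reaction energy that comes to -14.1 kcal/mol in electronic energy between the minima at the two ends of the path at ωB97M-V/def2-TZVP//B3LYP-D3(BJ)/def2-SVP in the gas phase. The same two ends show a reaction energy that comes to -11.2 kcal/mol in electronic energy between the minima at the two ends of the path at B3LYP-D3(BJ)/def2-SVP in the gas phase.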